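`CCC(=O)[C@@:4]1(CC)[CH2:1][C:9](=O)[O:5]1`

The bonds to account for are C1-C4, O5-C9, C1-C9 and C4-O5, all four labelled in the reaction `CCC(=O)[C@@:4]1(CC)[CH2:1][C:9](=O)[O:5]1>>CCC(=O)[C:4](CC)=[O:5].O=[C:9]=[CH2:1]`. As drawn, from left to right, this step is a [2+2] cycloreversion of a beta-lactone to a ketene and a carbonyl compound.

The reactant `CCC(=O)[C@@:4]1(CC)[CH2:1][C:9](=O)[O:5]1` is a single molecule built on a ring of four atoms, which run C4, C1, C9, O5 around the ring. C4 carries four different neighbours: the ring oxygen O5, the ring methylene C1, an ethyl group and a propanoyl group. It is the one stereocentre of the molecule, and the structure is drawn with a defined configuration there. C1 is a methylene carbon, bonded to C4 and C9 and bearing two hydrogens. C9 is the carbonyl carbon of the lactone: it is bonded to C1 and O5, and it has a double bond to an unlabelled oxygen outside the ring. O5 is the ester oxygen that links C9 to C4.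

Two bonds break, C1-C4 and O5-C9. They are opposite edges of the ring and share no atom. The other two ring bonds remain, and each changes its order: C1-C9 rises to a double bond, and C4-O5 rises to a double bond. The ethyl group, the propanoyl group and the unlabelled oxygen have no bond on the list of changes.

One molecule gives two. C4 and O5 are now the new carbonyl group of the diketone `CCC(=O)[C:4](=[O:5])CC`, in which C4 bears the ethyl group and the propanoyl group, the two carbonyl groups stand on adjacent carbons, and no stereocentre remains. C1 and C9 make up the ketene `[CH2:1]=[C:9]=O`, in which C9 bears two double bonds, one to C1 and one to oxygen, and C1 is a methylene end.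

Counted from the reactant at its lowest located minimum; in this class one molecule passes through the saddle point; all at B3LYP-D3(BJ)/def2-SVP, geometries and harmonic frequencies too, as an ideal gas at 298.15 K and 1 atm. From electronic to Gibbs free energy a barrier adds three changes: zero-point energy, thermal enthalpy, and entropy times minus the temperature. In electronic energy 52.6 kcal/mol, in free energy 49.5 kcal/mol: this reaction's correction comes to -3.1 kcal/mol. By itself the entropy term is -0.8 kcal/mol: on one molecule's way to the saddle point, translation and nearly all rotation stay as they were. Four in five of 166 counted reactions of the class show a correction from -4.2 kcal/mol to -2.7 kcal/mol, median -3.4 kcal/mol; here it lies inside that range. What to try on a further reaction of the class: take off 3.4 kcal/mol, allow a margin of 0.8 kcal/mol; at least four cases in five stayed inside that. What the median correction gives here, 49.2 kcal/mol, misses the computed 49.5 kcal/mol by 0.3 kcal/mol: inside the margin.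

How often such an estimate holds was counted on some computed cases of the class; for further cases it may hold less often.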